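`CCC[C:3]#[N+:9][CH-:1][C:5](OC)=[O:7]>>CCC[c:3]1[n:9][cH:1][c:5](OC)[o:7]1`

`CO[C:5](=[O:7])[CH-:1][N+:9]#[C:3]c1ccc(F)cc1>>CO[c:5]1[o:7][c:3](-c2ccc(F)cc2)[n:9][cH:1]1`

The two reactions drawn here belong to one class: read from left to right, each is a ring closure of a C-acyl nitrile ylide to an oxazole.

The two reactants differ at one position: the propyl member carries a propyl group on C3, and the 4-fluorophenyl member carries a 4-fluorophenyl group there. The rest of the drawing is common to both. Each reactant is a nitrile ylide in which C3 is triply bonded to N9. N9 bears the positive formal charge and is bonded to C1, which holds one hydrogen and bears the negative formal charge. C1 is bonded to C5, the carbon of a methyl ester group, and the carbonyl oxygen of that ester is O7. In both members one new bond is drawn: C3-O7 forms, and no bond breaks. In the same step, C5-O7 drops to a single bond, C1-C5 rises to a double bond, and C3-N9, triple in the reactant, becomes a ring bond of the product. The varied group stands directly on C3, an atom that gains a bond. Each product is an oxazole. Its ring has five members. The ring runs O7, C3, N9, C1, C5, with a methoxy group on C5, a hydrogen on C1, and the propyl or 4-fluorophenyl group on C3.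

All barriers here are electronic energies in the gas phase; both levels use one set of geometries, optimised at B3LYP-D3(BJ)/def2-SVP; two barriers that lie 1.0 kcal/mol or less apart count as too close to call; the two barriers have the same kind of zero: the reactant at its lowest located minimum.

The barriers at B3LYP-D3(BJ)/def2-SVP are 8.9 kcal/mol for the propyl member and 7.1 kcal/mol for the 4-fluorophenyl member; the gap is 1.8 kcal/mol, and the lower barrier is the 4-fluorophenyl member's.

The propyl member comes to a barrier of 8.7 kcal/mol at B3LYP-D3(BJ)/def2-TZVP, the 4-fluorophenyl member to one of 8.0 kcal/mol; with 0.7 kcal/mol between the two, the barriers are too close to call.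

From B3LYP-D3(BJ)/def2-SVP to B3LYP-D3(BJ)/def2-TZVP the propyl member's barrier moves by -0.2 kcal/mol and the 4-fluorophenyl member's by +0.9 kcal/mol; the gap between the two, counted as the 4-fluorophenyl member's barrier less the propyl member's, changes from -1.8 kcal/mol to -0.7 kcal/mol, by 1.1 kcal/mol.

Over 39 counted pairs, made of 40 reactions of this class, the median size of a barrier's move is 0.3 kcal/mol, that of a gap's move 0.2 kcal/mol; 0.5 kcal/mol or less is the move of eight gaps in ten; among the 22 pairs with a called gap at B3LYP-D3(BJ)/def2-SVP the order is the same at B3LYP-D3(BJ)/def2-TZVP for 21, the other way round for none and too close to call for 1; this pair is one of those counted.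

For a further pair of this class, the gap at B3LYP-D3(BJ)/def2-TZVP is estimated as the gap at B3LYP-D3(BJ)/def2-SVP, plus or minus 0.5 kcal/mol in eight cases of ten; against a gap's 0.2 kcal/mol, a barrier's own median move is 0.3 kcal/mol: more, but not twice as much; how true either level is lies outside these numbers.

With 1.1 kcal/mol, the move of this pair's gap lies beyond the allowance of 0.5 kcal/mol; the pair's order, called at B3LYP-D3(BJ)/def2-SVP, comes too close to call at B3LYP-D3(BJ)/def2-TZVP.

How often such an estimate holds was counted on some computed cases of the class; for further cases it may hold less often.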